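The bonds that have to be made and broken are read from the reaction as drawn: `C[C:3](=[O:7])[N-:5][N+:9]#[C:8]c1cc(F)cc(F)c1>>C[c:3]1[o:7][c:8](-c2cc(F)cc(F)c2)[n:9][n:5]1`. The step drawn here, read from left to right, is a ring closure of an N-acyl nitrile imine to a 1,3,4-oxadiazole. The reactant, `C[C:3](=[O:7])[N-:5][N+:9]#[C:8]c1cc(F)cc(F)c1`, is an open chain. Its C3 carries a methyl group, is double-bonded to O7 and is single-bonded to N5. N5 bears a formal negative charge and is joined to N9, which bears a formal positive charge. N9 is triple-bonded to C8, and C8 carries a phenyl ring with two fluorine atoms, each meta to the ring carbon attached to C8. The product, `C[c:3]1[n:5][n:9][c:8](-c2cc(F)cc(F)c2)[o:7]1`, is a neutral five-membered ring that runs O7, C3, N5, N9, C8 and back to O7. The ring holds one oxygen and two nitrogen atoms, with the two nitrogens adjacent and with C3 and C8 flanking O7. The new bond is C8-O7, which joins the carbonyl oxygen to the carbon at the other end of the chain, within the one molecule. The drawing shows no bond that is gone outright. In the product as drawn, C3-O7 drops to a single bond, N5-C3 rises to a double bond, and C8-N9 is a double bond where the reactant has a triple bond. The comparison is of electronic energies in the gas phase; the geometries come from B3LYP-D3(BJ)/def2-SVP and stay the same at both levels; each reaction energy is taken between the reactant and the product, each at its lowest located minimum. For this step the calculation gives a reaction energy of -39.9 kcal/mol at M06-2X/def2-TZVP and of -43.4 kcal/mol at ωB97M-V/def2-TZVP, a shift of -3.5 kcal/mol. Over 134 counted steps of this class, the same change of level shifts the reaction energy by -3.3 kcal/mol in the median, by -3.6 kcal/mol to -3.1 kcal/mol in eight of ten; this step is among those counted and lies inside that span. On a further step of the class, take 3.3 kcal/mol off its reaction energy at M06-2X/def2-TZVP to estimate the one at ωB97M-V/def2-TZVP, usually to within 0.3 kcal/mol, as far as that span reaches from the median; the margin tells how well the one level can stand in for the other in this class, not how accurate either is. This step by the rule: -39.9 kcal/mol less 3.3 kcal/mol comes to -43.2 kcal/mol, where ωB97M-V/def2-TZVP gives -43.4 kcal/mol, a gap of 0.2 kcal/mol, inside the margin.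

How often such an estimate holds was counted on some computed cases of the class; for further cases it may hold less often.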